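The forecaster could see the two reactants, `C=[C:9]=[CH2:1]` and `[H]/N=C(/C)[CH:6]=[CH2:4]`, the two products, `C=[CH:9][CH3:1]` and `[H]/N=C(/C)[C:6]#[CH:4]`, and the list of bonds that change. It could see no geometry of the saddle point and no energy. The drawn structures say this much. H4 sits on C4 and H6 on C6 in the vinyl group of the imine. In the products both hydrogen atoms are found on the three-carbon partner, the former H4 on C1 and the former H6 on C9. Two bonds form, C1-H4 and C9-H6, and two break, C4-H4 and C6-H6. The reacting atoms C4, H4, C1, C9, H6 and C6 make up a ring of six atoms at the transition state.

On the barrier, the forecaster reasoned that the two hydrogen atoms are vinylic and that their bonds to carbon should be strong. It thought that the imine group next to C6 would do nothing much to help. The forecaster judged that what is won on the allene side should roughly cancel what is spent on the vinyl side. From strong breaking bonds and such a balance it expected a high barrier, and it expected a transition state of central character. On the lengths, the forecaster pictured both new bonds as stretched but established. It expected C1-H4 to be the tighter of the two, since it thought C1 the better acceptor and C4 the slightly better donor. It argued that attack at C9 should require the allene to bend, which would hold C9-H6 back.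

The RGD1 data set gives the saddle point and the energies: electronic energies at B3LYP-D3/TZVP in the gas phase, each side as the set optimised it, each molecule on its own. Ours, on the set's geometries, are the bond orders (Wiberg, IAO basis) and the IAO charges, at B3LYP-D3(BJ)/def2-SVP. The set assigned the saddle point to this reaction with a trained classifier, and it reports no path followed from it at a DFT level.

The geometry of the six-membered ring comes before the energies. For the bond to the terminal allene carbon, the optimised saddle point has C1-H4 at 1.47 Å at the transition state. The forecast of 1.45 Å for C1-H4 was 0.02 Å too short, which counts as a hit. The bond to the central allene carbon is found as C9-H6 at 1.26 Å. For this second contact, the forecast of 1.50 Å for C9-H6 was 0.24 Å too long. The two breaking bonds can be set beside these: C4-H4 at the transition state, 1.28 Å, is shorter than C6-H6, 1.47 Å.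

The bond orders describe the same picture in another measure. Among the forming bonds, the bond order of C9-H6 at the transition state, 0.57, is larger than that of C1-H4, 0.38; among the breaking ones, the bond order of C6-H6 at the transition state, 0.35, is smaller than that of C4-H4, 0.56. The carbon skeleton takes part as well, with a bond order of 2.24 for C6-C4 at the transition state and a bond order of 1.32 for C1-C9. Expressed as shares of each bond's change, C1-H4 stands at 40% of its change in bond order, and C9-H6 stands at 60% of its change in bond order. On the donor side, C4-H4 stands at 41% of its change in bond order, and C6-H6 stands at 63% of its change in bond order. The pairing of these shares goes by hydrogen atom: C4-H4 and C1-H4 are about equally far along at the transition state, and C6-H6 and C9-H6 are about equally far along at the transition state. The spread among the four is condensed in a synchronicity of 0.86 at the transition state. On average the four forming and breaking bonds stand at 51% of their change in bond order at the transition state. As to where the saddle point stands between the two sides, the blind forecast that the transition state would be central holds: the saddle point is central.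

The energies remain. Between reactants and products the data set has a reaction energy of 7.0 kcal/mol. For the back reaction it gives a 49.3 kcal/mol reverse barrier above the separate products. In the forward direction the calculation arrives at a barrier above the separate reactants that comes to 56.2 kcal/mol. On this height, the blind forecast of 46.0 kcal/mol for the barrier was 10.2 kcal/mol too low.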